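`O=C(C(F)(F)F)[C:6](COC/[CH:2]=[CH:8]/[CH:3]=[CH2:4])=[CH2:1]`

C6 carries a carbonyl group with a trifluoromethyl group on it, and C6 is double-bonded to the methylene end C1. C6 also carries the tether: a methylene, an oxygen, a methylene, ending at C2. C2 is double-bonded to C8, C8 is joined to C3, and C3 is double-bonded to the methylene end C4. I write the step down: `O=C(C(F)(F)F)[C:6](COC/[CH:2]=[CH:8]/[CH:3]=[CH2:4])=[CH2:1]>>O=C(C(F)(F)F)[C@@:6]12COC[C@H:2]1[CH:8]=[CH:3][CH2:4][CH2:1]2`.

As drawn, from left to right, this step is an intramolecular Diels-Alder reaction.

What changes? Two bonds form, C4-C1 and C2-C6. C3-C8 rises to a double bond. C4-C3 drops to a single bond. C8-C2 drops to a single bond. C1-C6 drops to a single bond. I count the rings of the product. A six-membered ring holds C1, C4, C3, C8, C2 and C6. A five-membered ring holds C2, C6, two methylene carbons and the oxygen. The two rings share C2-C6.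

Now the calculation. The saddle point and the minima on both sides were optimised at B3LYP-D3(BJ)/def2-SVP, in the gas phase. The saddle point has a trans ring fusion, and it is s-cis: the oxygen of the carbonyl group on C6 lies on the same side of its bond to C6 as the double bond C1-C6. Every other level is a single point on those geometries. How high is the barrier? How far does the number differ from level to level? I fix my convention: barriers are counted from the reactant at its lowest located minimum; unless something else is named they are given in electronic energy, in the gas phase, at B3LYP-D3(BJ)/def2-SVP.

I start with the geometry's own level. The closure of the two rings has a barrier in electronic energy above the reactant at its lowest located minimum at B3LYP-D3(BJ)/def2-SVP in the gas phase that comes to 18.3 kcal/mol. Now the functional stays and the basis set changes. Next comes a barrier in electronic energy above the reactant at its lowest located minimum at B3LYP-D3(BJ)/def2-TZVP//B3LYP-D3(BJ)/def2-SVP in the gas phase that comes to 22.5 kcal/mol. Then I take the other functional, with its own basis set. That single point gives a barrier in electronic energy above the reactant at its lowest located minimum at M06-2X/6-311+G(d,p)//B3LYP-D3(BJ)/def2-SVP in the gas phase that comes to 22.3 kcal/mol.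

What about the two ends of the step? I keep the same order of levels. The step has a -27.2 kcal/mol reaction energy in electronic energy between the separate, relaxed molecules of the two sides at B3LYP-D3(BJ)/def2-SVP in the gas phase. Next comes a -19.5 kcal/mol reaction energy in electronic energy between the separate, relaxed molecules of the two sides at B3LYP-D3(BJ)/def2-TZVP//B3LYP-D3(BJ)/def2-SVP in the gas phase. The third level gives a -29.3 kcal/mol reaction energy in electronic energy between the separate, relaxed molecules of the two sides at M06-2X/6-311+G(d,p)//B3LYP-D3(BJ)/def2-SVP in the gas phase.

Now I set each barrier against the geometry's own level. I take the change of basis set to begin with.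

In electronic energy in the gas phase, the change from B3LYP-D3(BJ)/def2-SVP to B3LYP-D3(BJ)/def2-TZVP//B3LYP-D3(BJ)/def2-SVP raises the barrier, counted from the reactant at its lowest located minimum, by 4.3 kcal/mol. Then I take the other functional: in electronic energy in the gas phase, the change from B3LYP-D3(BJ)/def2-SVP to M06-2X/6-311+G(d,p)//B3LYP-D3(BJ)/def2-SVP raises the barrier, counted from the reactant at its lowest located minimum, by 4.0 kcal/mol.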